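`CC(C)(C)[C:2]1=[CH:4][C@@H:11]2[O:7][C:3](=O)[C@@:1]1(Cl)[CH:5]=[CH:10]2>>O=[C:3]=[O:7].CC(C)(C)[c:2]1[c:1](Cl)[cH:5][cH:10][cH:11][cH:4]1`

`O=[N+]([O-])c1ccc([C:2]2=[CH:4][C@H:11]3[O:7][C:3](=O)[C@:1]2(Cl)[CH:5]=[CH:10]3)cc1>>O=[C:3]=[O:7].O=[N+]([O-])c1ccc(-[c:2]2[c:1](Cl)[cH:5][cH:10][cH:11][cH:4]2)cc1`

One class holds both reactions shown: taken from left to right as drawn, either one is a retro-Diels-Alder loss of carbon dioxide from the bicyclic adduct of a 2-pyrone and an alkyne.

The tert-butyl member and the 4-nitrophenyl member share one bicyclic skeleton and one set of labelled atoms. The left-hand side of each is a single molecule in which the bridgehead atoms C1 and C11 are linked by three two-atom bridges: the alkene carbons C2 and C4, the alkene carbons C5 and C10, and the ester unit of C3 and O7, with a carbonyl oxygen on C3. C1 carries the chlorine. The right-hand side of each holds two molecules: carbon dioxide, built from C3, O7 and the carbonyl oxygen, and a chlorobenzene whose six ring atoms are C1, C2, C4, C11, C10 and C5.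

Two bonds are gone on the right-hand side: C1-C3 and C11-O7. No pair of atoms is newly joined there; the new bonds differ from the old ones in kind. O7-C3, single on the left-hand side, is a double bond in carbon dioxide. C1-C5, C1-C2, C10-C11 and C11-C4, drawn single on the left-hand side, and C5-C10 and C2-C4, drawn double there, are all bonds of the benzene ring on the right-hand side.

The one changed group stands on C2: a tert-butyl group in one member, a 4-nitrophenyl group in the other. On the left-hand side C2 is next to C1, an end of the broken bond C1-C3, and belongs to neither broken bond. On the right-hand side the group sits on ring atom C2, next to the chlorine-bearing C1.

What is compared throughout is the reaction energy at B3LYP-D3(BJ)/def2-SVP in the gas phase; the same structures, optimised at B3LYP-D3(BJ)/def2-SVP, are used for both kinds of energy, and the harmonic frequencies come from that level; one definition serves both members: right-hand side less left-hand side, taken between the separate, relaxed molecules of the two sides; which member has the lower, that is the more negative, reaction energy is said only for differences above 1.0 kcal/mol; in the free energies the temperature is 298.15 K and each molecule is an ideal gas at 1 atm; both reactions split one molecule into two; the entropy gained with the new free motion enters only the free energy, with a minus sign.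

In electronic energy, -49.1 kcal/mol is computed as the reaction energy of the tert-butyl member, -52.0 kcal/mol as that of the 4-nitrophenyl member: the 4-nitrophenyl member is lower in reaction energy by 2.9 kcal/mol.

The tert-butyl member's reaction energy in free energy amounts to -62.2 kcal/mol, the 4-nitrophenyl member's to -65.2 kcal/mol; the difference comes to 3.0 kcal/mol, and the lower value belongs to the 4-nitrophenyl member.

Subtracting the tert-butyl member's reaction energy from the 4-nitrophenyl member's gives the energy of a formal exchange: the 4-nitrophenyl member's reaction forwards, the tert-butyl member's backwards.

Between electronic energy and free energy the shifts in reaction energy are -13.1 kcal/mol for the tert-butyl member, -13.2 kcal/mol for the 4-nitrophenyl member; with its sign, the difference is -2.9 kcal/mol before and -3.0 kcal/mol after the change, 0.1 kcal/mol apart.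

The count for this class covers 326 pairs built from 245 reactions: a reaction energy shifts by 13.4 kcal/mol in the median, a difference by 0.4 kcal/mol (sizes only); eight in ten differences change by 0.8 kcal/mol at most; a lower member is named in electronic energy in 247 pairs; in free energy that member stays lower in 213, gives way in none, and the call is too close in 34; this pair is part of that count.

On a further pair from this class, the difference in free energy can be put equal to the one in electronic energy, a rule that is off by 0.8 kcal/mol or less eight times out of ten; of the 247 ranked pairs the ranking survives in 213; one reaction energy alone shifts by 13.4 kcal/mol in the median, at least double the 0.4 kcal/mol of a difference; whether the harmonic treatment is right in itself, these counts do not say.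

For this pair the rule is off by 0.1 kcal/mol, a miss within the 0.8 kcal/mol that covers eight pairs in ten; the ranking is the same both times: the 4-nitrophenyl member lies lower in electronic energy and in free energy.

How often such an estimate holds was counted on some computed cases of the class; for further cases it may hold less often.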